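Methyl groups and one trifluoroacetyl group sit on the three nitrogens of the first molecule, and a methoxy group and a methyl group sit on the two alkyne carbons of the second: `C/[N:4]=[N+:7](\C)[N-:9]C(=O)C(F)(F)F.CO[C:3]#[C:5]C>>CO[C:3]1=[C:5](C)[N:4](C)[N:7](C)[N:9]1C(=O)C(F)(F)F`.

As drawn, from left to right, this step is a 1,3-dipolar cycloaddition of an azimine to an alkyne.

In the azimine, `C/[N:4]=[N+:7](\C)[N-:9]C(=O)C(F)(F)F`, three nitrogens stand in a chain. N4, at one end, bears a methyl group and is double-bonded to N7. N7, the middle atom, bears the second methyl group and a formal plus charge. N9, at the other end, bears a formal minus charge and the trifluoroacetyl group, attached through its carbonyl carbon. That carbon also carries the carbonyl oxygen and a carbon with three fluorines. The alkyne, `C[C:5]#[C:3]OC`, is built around one triple bond: C3 bears the methoxy group through its oxygen, C5 bears a methyl group, and neither carbon has a hydrogen.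

Two bonds form, N4-C5 and N9-C3. Each end of the nitrogen chain takes one alkyne carbon: N4, with its methyl group, bonds to the methyl-bearing C5, and N9, with its trifluoroacetyl group, bonds to the methoxy-bearing C3. N4-N7 drops to a single bond. C5-C3 drops to a double bond. N7-N9 is drawn as a single bond on both sides of the arrow. As drawn, no bond breaks, every atom of both molecules stays in the product, and no hydrogen moves. At the saddle point the reacting atoms form a ring of five atoms.

The product, `CO[C:3]1=[C:5](C)[N:4](C)[N:7](C)[N:9]1C(=O)C(F)(F)F`, holds a new ring of C3, C5, N4, N7 and N9. Each of its three nitrogens now has three single bonds and no formal charge, and the methoxy and methyl groups stand on the two carbons of the ring's double bond.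

B3LYP-D3(BJ)/def2-SVP for energies, geometries and harmonic frequencies alike, ideal gases at 298.15 K and 1 atm each; in this class two molecules meet at the saddle point, and barriers count from the separated molecules. A Gibbs free energy of activation adds to the electronic barrier the changes in zero-point energy, thermal enthalpy and, times minus the temperature, entropy. The barrier goes from 4.9 kcal/mol in electronic energy to 21.0 kcal/mol in free energy: by +16.1 kcal/mol. By itself the entropy term is +15.7 kcal/mol: two molecules that moved freely are one unit at the saddle point, and that motion is now vibration. 338 reactions of the class are counted: their median correction is +13.7 kcal/mol, and four of five run from +12.1 kcal/mol to +14.7 kcal/mol; here it lies over that range. For a further reaction of the class: its electronic barrier plus 13.7 kcal/mol, margin 1.6 kcal/mol: enough in at least four of five counted reactions. 4.9 kcal/mol plus 13.7 kcal/mol makes 18.6 kcal/mol; computed: 21.0 kcal/mol; the gap, 2.4 kcal/mol, lies outside the margin. This step's electronic barrier is better taken from ωB97M-V/def2-TZVP, which on the same geometries gives 12.6 kcal/mol.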